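`FC(F)(F)[C@@H:2]([CH:3]=[CH2:5])[CH2:9][C:7](c1ccccc1)=[CH2:8]`

Begin with the ring of atoms in which the bonds change: at the saddle point of this step, six atoms, C2, C3, C5, C8, C7 and C9, stand in a ring, and the shape of that ring is a chair. Here is the reaction as drawn, with those labels on its atoms: `FC(F)(F)[C@@H:2]([CH:3]=[CH2:5])[CH2:9][C:7](c1ccccc1)=[CH2:8]>>FC(F)(F)/[CH:2]=[CH:3]/[CH2:5][CH2:8][C:7](c1ccccc1)=[CH2:9]`. As drawn, from left to right, this step is a Cope rearrangement.

What do you have on the left? An open chain with two carbon-carbon double bonds, one joining C3 and C5, the other joining C7 and C8, and between them the two saturated carbons C2 and C9. Read along it from one end: C5 is a methylene end, doubly bonded to C3; C3 is joined to C2; C2 is joined to C9; C9 is a methylene group joined to C7; and C7 is doubly bonded to C8, the other methylene end. And on the right? Again an open chain with two double bonds, one joining C2 and C3, the other joining C7 and C9, and now the saturated carbons between them are C5 and C8.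

Which bonds must change? Follow the labels and you find that one bond forms and one breaks. C5-C8 forms, joining the two methylene ends of the reactant. C2-C9 breaks, parting the two saturated carbons of the reactant. The other four bonds among the reacting atoms change order. C3-C2 rises to a double bond, and C9-C7 rises to a double bond. C5-C3 drops to a single bond, and C7-C8 drops to a single bond.

What sits on the reacting atoms? C2 bears the trifluoromethyl group and one hydrogen, and with C3 and C9 as its other neighbours it is a stereocentre in the reactant. In the product C2 is a doubly bonded carbon that still bears the trifluoromethyl group and one hydrogen, and the new double bond is drawn trans, with the trifluoromethyl group on C2 across from C5 on C3. C7 bears the phenyl group in the reactant and in the product alike. C3 carries one hydrogen, and C5, C8 and C9 carry two hydrogens each. Of the six reacting atoms, then, C2 and C7 are the two that bear a group other than hydrogen, and in the reactant both are bonded to C9.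

A bond's progress is the share made of its change in Wiberg bond order from end to end of the path; the energies, electronic, in the gas phase, at B3LYP-D3(BJ)/def2-SVP, count from the minimum at the reactant end of the path. This step's barrier is 30.2 kcal/mol and its reaction energy -0.2 kcal/mol. The saddle point has C5-C8 at 1.81 Å (bond order 0.66) and C2-C9 at 1.83 Å (bond order 0.64). On the mean the two forming and breaking bonds have come 51% of their way at the saddle point; the 509 steps of its class computed alike show a median of 49%, eight of ten between 47% and 53%: this step lies inside that span. Up to a reaction energy of -2.0 kcal/mol, their median, these steps make up the half with the lower reaction energies, with saddle points at a median of 48%; the other half at 50%: in this class the bonds have come less far at the saddle points of the steps with the lower reaction energies; this step is of the half with the higher reaction energies. Beside two other classes computed alike, from the most downhill on, each with its median reaction energy and the median of how far the bonds have come at its saddle points: a 1,3-dipolar cycloaddition of a nitrile oxide to an alkyne, 118 steps: -76.2 kcal/mol, 18%; a six-electron ring closure of a dienylketene to a cyclohexa-2,4-dienone, 94 steps: -28.2 kcal/mol, 28%; this step's class, 509 steps: -2.0 kcal/mol, 49%. Eight of ten or more of the steps of this step's class keep within 4 points of its median; allow for as much on a next step of the class; less far the lower that next step's reaction energy.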